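A: Start with the structures in `COC(=O)c1cs[c:5]([N:3]=[N+:2]=[N-:7])[n:9]1>>COC(=O)c1cs[c:5]2[n:3][n:2][n:7][n:9]12`. C5 carries the azide group and stands in a five-membered ring between the ring sulfur and N9; the methyl ester group sits on the ring carbon bonded to N9.

B: And the azide chain itself?

A: N3 is bonded to C5. N2 is the middle nitrogen, with the formal positive charge, and N7 is the end nitrogen, with the formal negative charge.

B: C5 bears both N3 and N9, so the end of the chain and the ring nitrogen are four bonds apart through N2, N3 and C5. What has to happen to reach the right-hand structure?

A: N9-N7 forms. A new five-membered ring closes through C5, N3, N2, N7 and N9, and it shares C5 and N9 with the old ring. The formal charges of the azide group are gone on the right. The step drawn here, read from left to right, is an azide-tetrazole ring closure.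

B: Where was the geometry found, and how high is the barrier there?

A: The saddle point and the minima on both sides were optimised at B3LYP-D3(BJ)/def2-SVP in the gas phase. Every other level here is a single point on those geometries. What follows is electronic energy at B3LYP-D3(BJ)/def2-SVP in the gas phase wherever nothing else is named, with each barrier counted from the reactant at its lowest located minimum. For this ring closure the calculation finds a 24.8 kcal/mol barrier in electronic energy above the reactant at its lowest located minimum at B3LYP-D3(BJ)/def2-SVP in the gas phase. The step as a whole carries a reaction energy of 8.0 kcal/mol in electronic energy between the separate, relaxed molecules of the two sides at B3LYP-D3(BJ)/def2-SVP in the gas phase.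

B: Two questions stay open. What does the same saddle point give at B3LYP/6-31G(d), and what at M06-2X/6-311+G(d,p)? Take them in that order.

A: The single point at B3LYP/6-31G(d) comes to a 22.3 kcal/mol barrier in electronic energy above the reactant at its lowest located minimum at B3LYP/6-31G(d)//B3LYP-D3(BJ)/def2-SVP in the gas phase. For the two sides it has a reaction energy of 5.6 kcal/mol in electronic energy between the separate, relaxed molecules of the two sides at B3LYP/6-31G(d)//B3LYP-D3(BJ)/def2-SVP in the gas phase. Going from B3LYP-D3(BJ)/def2-SVP to B3LYP/6-31G(d)//B3LYP-D3(BJ)/def2-SVP, in electronic energy in the gas phase, lowers the barrier, counted from the reactant at its lowest located minimum, by 2.5 kcal/mol.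

B: And the other one?

A: For the same ring closure the calculation now has a 25.9 kcal/mol barrier in electronic energy above the reactant at its lowest located minimum at M06-2X/6-311+G(d,p)//B3LYP-D3(BJ)/def2-SVP in the gas phase. The two sides stand at a reaction energy of 4.6 kcal/mol in electronic energy between the separate, relaxed molecules of the two sides at M06-2X/6-311+G(d,p)//B3LYP-D3(BJ)/def2-SVP in the gas phase. Going from B3LYP-D3(BJ)/def2-SVP to M06-2X/6-311+G(d,p)//B3LYP-D3(BJ)/def2-SVP, in electronic energy in the gas phase, raises the barrier, counted from the reactant at its lowest located minimum, by 1.1 kcal/mol.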